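Start with what is drawn before anything changes: `N[c:7]1[n:4][cH:1][cH:6][cH:9][n:2]1`. It is a six-membered ring holding two nitrogens, N4 and N2, with the carbon C7 between them. C7 also carries the amino group, which sits outside the ring and has no label. Going round from N4 come the three ring carbons C1, C6 and C9, each with one hydrogen, and C9 leads back to N2. C6 is therefore the ring atom directly across from C7, and the two sides of the ring, by way of N4 and C1 or by way of N2 and C9, are drawn alike.

The product is `N[C:7]12[N:4]=[CH:1][CH:6]1[CH:9]=[N:2]2`. One bond forms, C7-C6, straight across the ring, so the six-membered ring becomes two four-membered rings that share this new bond. In the product drawing C7 has four single bonds: to the amino nitrogen, to N4, to N2 and to C6. C6 keeps its hydrogen and is singly bonded to C1, C9 and C7. The two double bonds that remain are drawn at N4-C1 and C9-N2.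

How is the charge spread over these six atoms at the two ends of the path and at the transition state?

Atom by atom, the IAO charge, at B3LYP-D3(BJ)/def2-SVP, in e at the reactant end of the path, then at the transition state, then at the product end: C6 -0.24, -0.37, -0.26; C1 0.03, 0.06, 0.03; N4 -0.35, -0.34, -0.29; C7 0.35, 0.41, 0.35; N2 -0.35, -0.34, -0.29; C9 0.03, 0.06, 0.03.

Which atom stands out at the saddle point? C6 is the carbon with one hydrogen that lies between C1 and C9 and is one end of the new bond. In the calculation, C6 is more negative at the transition state than at either end of the path: by 0.13 e than at the reactant end, by 0.11 e than at the product end. Its partner C7 is the carbon flanked by both ring nitrogens and the amino group. What about the labelled atoms as a set? The computed charges show that taken together, the labelled atoms bear more charge, whatever its sign, at the transition state than at either end of the path.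

Next come the bonds. Seven of them change: the new one across the ring, the two from C6 to its carbon neighbours, the two from C7 to the ring nitrogens, and the two carbon-nitrogen bonds on the flanks. How far has each come at the transition state?

In the order reactant end of the path, transition state, product end, the bonds that change have these Wiberg orders (IAO basis, at B3LYP-D3(BJ)/def2-SVP): C7-C6 0.08, 0.60, 0.88; C1-C6 1.40, 1.05, 1.00; C6-C9 1.40, 1.05, 1.00; N4-C1 1.47, 1.81, 1.90; C7-N4 1.32, 0.98, 0.94; C7-N2 1.32, 0.98, 0.94; C9-N2 1.47, 1.81, 1.90.

How high is the climb to this ring-crossing transition state? The calculation gives a barrier of 87.9 kcal/mol in electronic energy above the minimum at the reactant end of the path at ωB97M-V/def2-TZVP//B3LYP-D3(BJ)/def2-SVP in the gas phase.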